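Take the bonds that have to be made and broken in `C[C:9]1=[C:6](C(F)F)[CH2:4]C[CH2:7]1>>C[C:9]1=[CH:7]C[CH:4]=[C:6]1C(F)F.[H][H]`: H4-H7 forms, while H4-C4 and C7-H7 break. As drawn, from left to right, this step is a loss of dihydrogen from a five-membered ring (a 1,4-elimination across the ring). What are you looking at in the reactant, `C[C:9]1=[C:6](C(F)F)[CH2:4]C[CH2:7]1`? It is a five-membered ring with one double bond, between C6 and C9. C9 bears a methyl group and C6 a difluoromethyl group. Where do the two departing hydrogens sit? H4 sits on C4, the ring neighbour of C6, and H7 sits on C7, the ring neighbour of C9. One unlabelled methylene carbon links C4 to C7. And what is new in `C[C:9]1=[CH:7]C[CH:4]=[C:6]1C(F)F`? C4-C6 rises to a double bond, C9-C7 rises to a double bond, and C6-C9 drops to a single bond. C4 and C7 now bear one hydrogen each. H4 and H7 leave as `[H][H]`. Gas phase, electronic energies, barriers from the reactant at its lowest located minimum; the geometries come from B3LYP-D3(BJ)/def2-SVP. The barrier of this step: 67.3 kcal/mol at M06-2X/def2-TZVP; 66.3 kcal/mol at ωB97M-V/def2-TZVP; the move, -1.0 kcal/mol. The median move among 266 steps of its class computed alike is -1.1 kcal/mol; eight of ten of those steps lie between -1.7 kcal/mol and -0.9 kcal/mol: this step lies inside that span. For a next step computed alike expect the barrier at ωB97M-V/def2-TZVP within 0.6 kcal/mol of its barrier at M06-2X/def2-TZVP plus the class's median: no fewer than eight of ten counted steps lay within the allowance. Before anything is added, this step's two barriers stand 1.0 kcal/mol apart; counting the median in, the sum is 66.2 kcal/mol, the distance 0.1 kcal/mol: within the allowance. This step is one of the 266 steps counted.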